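Let us look at what sits around the reacting atoms in `c12[c:3](c(c(C)cc2cccc1OC)-c1c(cc2c([C@@H](C)N([C@H](C2)C)C)c1OC)OC)[O-:6].[CH3:5][Br:7]>>COc1cc2C[C@H](C)N(C)[C@H](C)c2c(c1-c1c(cc2cccc(OC)c2[c:3]1[O:6][CH3:5])C)OC.[Br-:7]`. O6 carries the formal negative charge and is bonded to C3, a ring carbon. One neighbour of C3 is a ring-fusion carbon; the other bears the second ring system, and two methoxy groups of that system flank the bond joining the two ring systems. C5 is a methyl carbon: three hydrogens and Br7 are its only neighbours. The step is a substitution of halide by an aryloxide. We see O6-C5 form and C5-Br7 break. The formal negative charge stands on O6 on the left of the arrow and on Br7 on the right.

So we have three things to ask. How long are these two bonds at the saddle point, and what are their bond orders? Which partner gives up charge there? How high does the barrier lie?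

We write two reference lengths on the board: C5-Br7 at 1.97 Å at the reactant end of the path and O6-C5 at 1.45 Å at the product end. Beside them we set the saddle point, with lengths of 2.01 Å for O6-C5 and 2.38 Å for C5-Br7 in the transition state. Now for the extent of bonding: GFN2-xTB supplied the Wiberg bond orders and the charges. The transition state has a bond order of 0.32 for O6-C5 at the saddle point and a bond order of 0.54 for C5-Br7.

What about the bond that ties O6 to its ring? The saddle point carries a bond order of 1.32 for C3-O6.

Next we turn to our question about the two partners. Here the substrate has given up charge at the transition state, and the bromomethane has taken up charge at the transition state.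

That leaves the height, and we fix our convention before we write it down: energies are gas-phase free energy (298 K, 1 atm, low modes treated after Grimme), counted from the partners' complex, unless noted. Both geometries and energies rest on a neural network potential, OrbMol v2. For this step the calculation arrives at a 12.2 kcal/mol barrier. One starting conformer stands behind the barrier. The potential imitates ωB97M-V/def2-TZVPD.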